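I begin with the bonds in `CC(=O)[CH:3]=[N+:6]=[N-:7].CC/[CH:1]=[N:2]/C>>CC[C@H:1]1[C@@H:3](C(C)=O)[N:6]=[N:7][N:2]1C`. C3-C1 has to form, and N7-N2 has to form. C3-N6 drops to a single bond, and C1-N2 drops to a single bond. The acetyl group stands on C3, the ethyl group on C1 and the methyl group on N2. The drawn product holds a five-membered ring of C1, C3, N6, N7 and N2.

As drawn, from left to right, this step is a 1,3-dipolar cycloaddition of a diazo compound to an imine.

Now the saddle point. There the reacting atoms form a ring of five atoms. I fix the geometries next: the saddle point and the minima on both sides were optimised at B3LYP-D3(BJ)/def2-SVP. Every other level here is a single point on those geometries. I have one saddle point and several levels. What does each level do to the barrier? How high is the barrier at each of them? And what reaction energy does each give?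

I need my reference in place before any number. Energies are given in electronic energy at B3LYP-D3(BJ)/def2-SVP in the gas phase and a barrier is counted from the separated molecules, unless something else is named.

I take the shifts one level at a time. I start here: with B3LYP-D3(BJ)/def2-SVP as the reference, B3LYP/6-31G(d)//B3LYP-D3(BJ)/def2-SVP gives a barrier, counted from the separated molecules, that is 6.3 kcal/mol higher, in electronic energy in the gas phase. I write that down and go on. For the next level, with B3LYP-D3(BJ)/def2-SVP as the reference, PBE0-D3(BJ)/def2-SVP//B3LYP-D3(BJ)/def2-SVP moves the barrier, counted from the separated molecules, by no more than 0.9 kcal/mol, in electronic energy in the gas phase: the two values count as about the same. Then I take a third: with B3LYP-D3(BJ)/def2-SVP as the reference, M06-2X/6-31G(d)//B3LYP-D3(BJ)/def2-SVP moves the barrier, counted from the separated molecules, by no more than 0.4 kcal/mol, in electronic energy in the gas phase: the two values count as about the same. Two levels remain. For the fourth, with B3LYP-D3(BJ)/def2-SVP as the reference, ωB97X-D/6-311+G(d,p)//B3LYP-D3(BJ)/def2-SVP gives a barrier, counted from the separated molecules, that is 2.4 kcal/mol higher, in electronic energy in the gas phase. For the fifth, with B3LYP-D3(BJ)/def2-SVP as the reference, ωB97M-V/def2-TZVP//B3LYP-D3(BJ)/def2-SVP gives a barrier, counted from the separated molecules, that is 2.5 kcal/mol higher, in electronic energy in the gas phase.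

Now I want the barriers themselves, in the same order. My reference is a 21.8 kcal/mol barrier above the separated molecules, in electronic energy at B3LYP-D3(BJ)/def2-SVP in the gas phase. The step then carries a 28.1 kcal/mol barrier above the separated molecules, in electronic energy at B3LYP/6-31G(d)//B3LYP-D3(BJ)/def2-SVP in the gas phase. Next I note a 20.9 kcal/mol barrier above the separated molecules, in electronic energy at PBE0-D3(BJ)/def2-SVP//B3LYP-D3(BJ)/def2-SVP in the gas phase. After that comes a 22.2 kcal/mol barrier above the separated molecules, in electronic energy at M06-2X/6-31G(d)//B3LYP-D3(BJ)/def2-SVP in the gas phase. The list continues with a 24.2 kcal/mol barrier above the separated molecules, in electronic energy at ωB97X-D/6-311+G(d,p)//B3LYP-D3(BJ)/def2-SVP in the gas phase. I finish the barriers with a 24.3 kcal/mol barrier above the separated molecules, in electronic energy at ωB97M-V/def2-TZVP//B3LYP-D3(BJ)/def2-SVP in the gas phase.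

That leaves the two ends of the step, and I keep the same order. My reference has a reaction energy of -18.3 kcal/mol between the separate, relaxed molecules of the two sides, in electronic energy at B3LYP-D3(BJ)/def2-SVP in the gas phase. Then I note a reaction energy of -9.5 kcal/mol between the separate, relaxed molecules of the two sides, in electronic energy at B3LYP/6-31G(d)//B3LYP-D3(BJ)/def2-SVP in the gas phase. Next stands a reaction energy of -26.9 kcal/mol between the separate, relaxed molecules of the two sides, in electronic energy at PBE0-D3(BJ)/def2-SVP//B3LYP-D3(BJ)/def2-SVP in the gas phase. After that I write a reaction energy of -24.2 kcal/mol between the separate, relaxed molecules of the two sides, in electronic energy at M06-2X/6-31G(d)//B3LYP-D3(BJ)/def2-SVP in the gas phase. The list continues with a reaction energy of -22.3 kcal/mol between the separate, relaxed molecules of the two sides, in electronic energy at ωB97X-D/6-311+G(d,p)//B3LYP-D3(BJ)/def2-SVP in the gas phase. I finish with a reaction energy of -21.1 kcal/mol between the separate, relaxed molecules of the two sides, in electronic energy at ωB97M-V/def2-TZVP//B3LYP-D3(BJ)/def2-SVP in the gas phase.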